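`[H]/N=[CH:3]\[C:7](=C)[CH:2](N)[OH:5]>>C=[C:7]=[CH:2]N.[H]/N=[CH:3]\[OH:5]` Of the carbon atoms and the hydroxyl oxygen that take part, is it the imine carbon whose charge turns more positive than any other on the way to the transition state?

As drawn, the reactant is one chain: an imine group joined to an alkene carbon that also bears a carbon with an amino and a hydroxyl group. C3-O5 forms, while C7-C3 and C2-O5 break, through a ring of four reacting atoms. An aminoallene and a hydroxy imine result. In the calculation, the product end of the path is one complex in which the product molecules lie side by side.

Atom by atom, the IAO charge, at B3LYP-D3(BJ)/def2-SVP, in e at the reactant end of the path, then at the transition state, then at the product end: C3 0.03, 0.16, 0.23; C7 -0.03, -0.05, -0.12; C2 0.19, 0.13, -0.04; O5 -0.55, -0.64, -0.47. C3 is the imine carbon, bonded to the nitrogen and to the alkene carbon C7, and on the way to the transition state C3 has become more positive by 0.13 e: the largest such shift among the labelled atoms. Summed without regard to sign, the charge on the labelled atoms is larger at the transition state than at either end of the path.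

Bond by bond, the Wiberg order (IAO basis, at B3LYP-D3(BJ)/def2-SVP) at the reactant end of the path, the transition state, the product end: C3-O5 0.00, 0.57, 1.11; C7-C3 1.04, 0.84, 0.00; C2-O5 0.93, 0.25, 0.01; C2-C7 0.97, 1.08, 1.75. C2-O5 ties the hydroxyl oxygen to the carbon that carries the amino group, and C7-C3 ties the imine group to the alkene carbon; at the transition state C2-O5, which breaks, has gone through 74% of its change in bond order, the most among the bonds that form or break, and C7-C3, which breaks, through 19%, the least. Over the bonds that form or break (C3-O5, C7-C3 and C2-O5), and not over those that only change their order, the synchronicity at the transition state comes to 0.70; at 1 all of them would have gone through the same share of their change in bond order. The Wiberg orders of an atom's own changing bonds, summed at the reactant end of the path, then at the transition state, then at the product end: C3 (C3-O5 and C7-C3): 1.04, 1.41, 1.11, with its highest value at the transition state. For the passage of the hydroxyl group from C2 to C3 the calculation gives a barrier in electronic energy above the minimum at the reactant end of the path at ωB97M-V/def2-TZVP//B3LYP-D3(BJ)/def2-SVP in the gas phase that comes to 65.1 kcal/mol.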